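The bonds to be made and broken carry atom labels here; read them off the reaction as drawn: `C/[C:3](=[CH:1]/[NH2:5])[CH:2]([NH2:9])[CH2:7]C>>[H]/[N:5]=[CH:1]/[C:3](C)=[CH:2]\[NH2:9].C[CH3:7]`. In this step a carbon-hydrogen bond forms, a carbon-carbon bond breaks, a hydrogen-nitrogen bond breaks, a carbon-carbon single bond becomes a double bond, a carbon-nitrogen single bond becomes a double bond and a carbon-carbon double bond becomes a single bond; the steps of its class, steps that start from one molecule, taken from a public data set and computed anew, all share this pattern of bonds between the same elements. Of a structure only the changing bonds, and which of them have an atom in common, decide on membership; 9 non-hydrogen atoms is the largest member's size. What are you looking at? The reactant is an open-chain molecule with two amino groups and one carbon-carbon double bond, C3-C1. C3 bears a methyl group beside C1 and C2. C1 bears one hydrogen and the amino group of N5, which carries H5. C2 bears one hydrogen, the amino group of N9 and an ethyl group, attached through its methylene carbon C7. Where does H5 go? You take it from N5 and put it on C7: N5-H5 breaks and C7-H5 forms. And the ethyl group? C2-C7 breaks, and C7 departs with H5 as ethane. Now look at the double bonds: C3-C1 drops to a single bond, while N5-C1 and C2-C3 each rise to a double bond. N5 now bears one hydrogen, and C2 bears one hydrogen and the amino group of N9. At the saddle point six of the seven named atoms, C1, C2, C3, C7, N5 and H5, form a ring, and N9 lies outside it. Both barriers are electronic energies in the gas phase, counted from the minimum at the reactant end of the path, on geometries from B3LYP-D3(BJ)/def2-SVP. 54.8 kcal/mol at B3LYP/def2-SVP, 53.4 kcal/mol at B3LYP-D3(BJ)/def2-SVP: this step's barrier moves by -1.4 kcal/mol between the two. Of its class 30 steps are computed alike: for them that move has a median of -0.5 kcal/mol, and eight of ten lie between -1.4 kcal/mol and 0.0 kcal/mol: this step lies at the lower edge of that span. The class's median move is small, -0.5 kcal/mol, so it is the allowance that counts; what carries over to a next step computed alike is the barrier at B3LYP/def2-SVP plus the class's median, with an allowance of 0.9 kcal/mol, as an estimate of the barrier at B3LYP-D3(BJ)/def2-SVP: it held in eight of ten or more of these steps. For this step the sum of 54.8 kcal/mol and the median is 54.3 kcal/mol; the barrier at B3LYP-D3(BJ)/def2-SVP is 53.4 kcal/mol, 0.9 kcal/mol away, within the allowance; without the median the distance is 1.4 kcal/mol. This step is itself among the 30 steps counted. B3LYP-D3(BJ)/def2-SVP puts this step's barrier too low: on the same geometries ωB97M-V/def2-TZVP gives 62.8 kcal/mol.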